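Groups first, read straight off the drawing of `CO[C:1](C)=[C:6]=O.C1CC1[CH:8]=[O:2]>>CO[C@:1]1(C)[C:6](=O)[O:2][C@@H:8]1C1CC1`: C1 carries a methoxy group and a methyl group, and C8 carries a cyclopropyl ring and one hydrogen. As drawn, from left to right, this step is a [2+2] cycloaddition of a ketene with a carbonyl compound to a beta-lactone.

Now the two molecules, one at a time. The left one is the ketene, `CO[C:1](C)=[C:6]=O`. C1 is double-bonded to C6, and C6 is double-bonded in turn to an oxygen that bears no label. C6 therefore stands between two double bonds and has no substituent of its own, while C1 has no hydrogen. The right one is an aldehyde, `C1CC1[CH:8]=[O:2]`. C8 is double-bonded to O2, and the three-membered carbon ring is attached to C8 through a single bond.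

Two bonds form. C1-C8 forms between the substituted ketene carbon and the aldehyde carbon. C6-O2 forms between the central ketene carbon and the aldehyde oxygen. Meanwhile C1-C6 drops to a single bond, and C8-O2 drops to a single bond. The unlabelled oxygen stays double-bonded to C6 as drawn, and the methoxy, methyl and cyclopropyl groups appear unchanged on the right-hand side.

What is new in `CO[C@:1]1(C)[C:6](=O)[O:2][C@@H:8]1C1CC1` is a four-membered ring made of C1, C6, O2 and C8. C1 now bears four carbon or oxygen substituents and no hydrogen, C6 is the carbonyl carbon of the lactone, and C8 keeps its hydrogen and its cyclopropyl ring. C1 and C8 are both drawn with a defined configuration.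

Both barriers are electronic energies in the gas phase, counted from the separated molecules, on geometries from B3LYP-D3(BJ)/def2-SVP. -6.8 kcal/mol: by so much this step's barrier moves from B3LYP/def2-SVP, 18.8 kcal/mol, to B3LYP-D3(BJ)/def2-SVP, 12.0 kcal/mol. Its class, 357 steps computed alike, has a median of -5.8 kcal/mol for that change, with eight of ten from -7.6 kcal/mol to -4.4 kcal/mol: this step lies inside that span. What to allow for on a next step of this class computed alike: 1.8 kcal/mol around the barrier at B3LYP/def2-SVP with the class's median added, as in eight of ten or more of these steps. On this step itself 18.8 kcal/mol with the median added gives 13.0 kcal/mol, 1.0 kcal/mol from the 12.0 kcal/mol at B3LYP-D3(BJ)/def2-SVP: within that allowance.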